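What the forecaster could see was the drawn reactant and products, the list of bonds that change, the level and the medium; what it could not see was any number from the calculation. The reactant, `CCC[C:9]1=[CH:8][CH2:3][S:6](=O)(=O)[CH2:4]1`, is a five-membered ring with two oxygens on its sulfur. S6 is bonded to the methylene carbons C3 and C4, C3 is joined to C8, C4 is joined to C9, a double bond links C8 and C9, and a propyl chain stands on C9. The products are the diene `[CH2:3]=[CH:8][C:9](=[CH2:4])CCC` and sulfur dioxide, `O=[S:6]=O`. C3-S6 and C4-S6 break, C3-C8 and C9-C4 gain double-bond character, and C8-C9 drops to a single bond.

The forecaster reasoned that two strong carbon-sulfur bonds would have to stretch before the growing conjugation of the diene and the relaxation of the departing sulfur dioxide could repay the cost. The forecaster judged that the propyl chain would help only a little, and that the barrier would lie a bit under that of the parent ring without the chain. Both carbon-sulfur bonds were expected to lengthen by comparable amounts from comparable starting values. The forecaster reasoned that the propyl chain on C9 would make C4 the slightly better stabilised terminus (probably a mistake, since the chain is better placed to stabilise C3 through the C8-C9 double bond), and hence that C4-S6 would end marginally longer than C3-S6. The forecaster expected a central transition state since the two bonds would be stretched past their equilibrium values yet remain unseparated, with the diene only partly conjugated.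

The height of the climb needs a convention: barriers are counted from the minimum at the reactant end of the path; unless something else is named they are given in electronic energy, in the gas phase, at ωB97M-V/def2-TZVP//B3LYP-D3(BJ)/def2-SVP. The calculation gives a barrier of 34.8 kcal/mol in electronic energy above the minimum at the reactant end of the path at ωB97M-V/def2-TZVP//B3LYP-D3(BJ)/def2-SVP in the gas phase. The blind forecast of 36.0 kcal/mol for the barrier in electronic energy above the minimum at the reactant end of the path at ωB97M-V/def2-TZVP//B3LYP-D3(BJ)/def2-SVP in the gas phase came out 1.2 kcal/mol too high, which counts as a hit. For the overall change it has a reaction energy in electronic energy between the minima at the two ends of the path at ωB97M-V/def2-TZVP//B3LYP-D3(BJ)/def2-SVP in the gas phase that comes to 17.7 kcal/mol.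

Next come the two carbon-sulfur distances. The ring opens the path with C3-S6 measuring 1.84 Å at the reactant end of the path, and the saddle point has C3-S6 measuring 2.45 Å at the transition state. The forecast of 2.38 Å for C3-S6 came out 0.07 Å too short, which counts as a hit. The other carbon-sulfur bond appears as C4-S6 measuring 1.83 Å at the reactant end of the path, and then as C4-S6 measuring 2.19 Å at the transition state. The forecast of 2.43 Å for C4-S6 came out 0.24 Å too long. C3-S6 at the transition state, 2.45 Å, is longer than C4-S6, 2.19 Å. The forecast that C4-S6 would be the longer of the two does not hold.

Distances give one measure of the saddle point, and bond orders and charges give another: the bond orders are of Wiberg's kind, in the IAO basis and the charges are IAO charges, at B3LYP-D3(BJ)/def2-SVP. The optimised structure has C3-S6 with a bond order of 0.28 at the transition state and C4-S6 with a bond order of 0.42. In the carbon frame the same structure has C3-C8 with a bond order of 1.45, C9-C4 with a bond order of 1.32 and C8-C9 with a bond order of 1.44. The sulfur atom appears as S6 with a charge of 1.92 e at the reactant end of the path, and then as S6 with a charge of 1.51 e at the transition state. The methylene carbons read in the same way, with C3 with a charge of -0.44 e at the reactant end of the path, then C3 with a charge of -0.30 e at the transition state. The other one has C4 with a charge of -0.45 e at the reactant end of the path, then C4 with a charge of -0.35 e at the transition state.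

What remains is the look of the transition state. Across the whole path, the path runs in one stage, and the saddle point has a synchronicity of 0.86 at the transition state. C3-S6 has covered 62% of the way to its product bond order at the transition state, and C4-S6 has covered 47% of the way to its product bond order. The two breaking bonds have made 55% of their change in bond order on average. The blind forecast that the transition state would be central holds: this is a central transition state.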